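The bonds to track in `CS[C:4]1=[CH:6][C@:11]2(c3ccccc3)[CH:1]=[CH:2][C@H:7]1[C:5](=O)[O:10]2>>O=[C:5]=[O:10].CS[c:4]1[cH:7][cH:2][cH:1][c:11](-c2ccccc2)[cH:6]1` are C7-C5 and C11-O10, the two that break; the drawing shows no bond forming between atoms that were unconnected. As drawn, from left to right, this step is a retro-Diels-Alder loss of carbon dioxide from the bicyclic adduct of a 2-pyrone and an alkyne.

Reactant, as drawn: a bicyclic skeleton with C7 and C11 as bridgeheads and three two-atom bridges between them. One bridge is the double bond C4-C6, one is the double bond C2-C1, and one is the ester link C5 and O10. The two carbon bridges and the bridgeheads make a six-membered ring, C4, C7, C2, C1, C11, C6.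

Note what each reacting atom carries. C7 has one hydrogen and is bonded to C2, C4 and the carbonyl carbon C5. C11 has the phenyl group and is bonded to C1, C6 and O10. C4 has the methylthio group, while C6, C1 and C2 each have one hydrogen.

Cutting C7-C5 and C11-O10 frees the ester bridge as carbon dioxide, and O10-C5 rises to a double bond. What is new in the other product is the benzene ring: C7-C2, C7-C4, C1-C11 and C11-C6 gain double-bond character, and C2-C1 and C4-C6, drawn double in the reactant, are now bonds of that ring. Outside the ring, C7 now bears just its hydrogen and C11 its phenyl group, with C6 between C11 and the methylthio carbon C4.

In this class one molecule passes through the saddle point; its barriers here are measured from the reactant at its lowest located minimum, at B3LYP-D3(BJ)/def2-SVP, gas phase, on that level's own geometries and harmonic frequencies. No vibration is ever at rest; what all of them keep at absolute zero is the zero-point energy, and its change enters the barrier. In electronic energy the barrier is 9.4 kcal/mol, with zero-point energy 8.4 kcal/mol: this step's correction comes to -1.0 kcal/mol. Counted over 356 of the class's steps, the correction has a median of -1.7 kcal/mol; the middle four fifths reach from -1.9 kcal/mol to -1.5 kcal/mol; the step told here lies over that range. On a further step of the class take 1.7 kcal/mol off the electronic barrier and keep a margin of 0.2 kcal/mol: that held in at least four of five counted steps. Checked on this step itself: 7.7 kcal/mol from the rule, 8.4 kcal/mol from the calculation, a distance of 0.7 kcal/mol, outside the margin.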